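Reading this the way I read any scheme, I start at the reactant end of the path, with the whole reaction in front of me: `O=[N+]([O-])c1ccc(-c2ccc[c:7]([C:1](=O)[N:4]=[N+:9]=[N-:6])c2)cc1>>[N:6]#[N:9].O=[N+]([O-])c1ccc(-c2ccc[c:7]([N:4]=[C:1]=O)c2)cc1`. As drawn, from left to right, this step is a Curtius rearrangement.

On the left stand two benzene rings joined by a single bond. One ring carries a nitro group para to that link. The other carries, meta to the link, a carbonyl group on ring carbon C7. The carbonyl carbon is C1, and it holds the azide chain: N4 bonded to C1, then N9 in the middle with its formal plus charge, then N6 at the tip with its formal minus charge. On the right, the two rings and the nitro group are drawn unchanged. N4 now stands on the ring at C7, C1 sits between N4 and its oxygen as the carbon of an isocyanate, and N9 and N6 have gone off as a molecule of nitrogen.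

Reading across the arrow, C7-N4 forms, C7-C1 breaks and N4-N9 breaks. C1-N4 rises to a double bond, and N9-N6 rises to a triple bond. So the ring carbon swaps one partner for another: C7 loses C1 and gains N4, while N4 loses N9.

For planning, I want to know what that exchange costs and how the bonds share the work. Two things need fixing first. By bond order is meant the Wiberg bond order in the IAO basis. The level is B3LYP-D3(BJ)/def2-SVP in the gas phase and the energies are given in electronic energy, unless something else is named; a barrier is counted from the minimum at the reactant end of the path.

The bonds to watch are C7-N4, C7-C1 and N4-N9. In the calculation, at 2% of the stretch of the path in which the bonds change the electronic energy at B3LYP-D3(BJ)/def2-SVP in the gas phase is 17.5 kcal/mol above the minimum at the reactant end of the path, with C7-N4 at 2.36 Å (bond order 0.02), C7-C1 at 1.52 Å (0.94), N4-N9 at 1.36 Å (1.29).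

That leaves the top of the climb. Where does the transition state lie? The transition state lies at 22% of the stretch of the path in which the bonds change. How high is it? The climb comes out as a 41.0 kcal/mol barrier in electronic energy above the minimum at the reactant end of the path at B3LYP-D3(BJ)/def2-SVP in the gas phase, and beside it stands a 31.7 kcal/mol barrier in electronic energy above the minimum at the reactant end of the path at ωB97M-V/def2-TZVP//B3LYP-D3(BJ)/def2-SVP in the gas phase. How far have the three bonds come at that point? The three forming and breaking bonds have made 34% of their change in bond order at the transition state, on average: by that measure (under 40% early, over 60% late) it is early; where it lies on the way, in per cent of the stretch, is another measure.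

N4-N9 belongs to the azide chain, and C7-N4 and C7-C1 both belong to the ring carbon. Do these change together, or one after the other? Along the path C7-N4 lags behind N4-N9, and along the path C7-C1 lags behind N4-N9. Along the path the bonds change in one stage. At what point of the stretch does each of the three reach the middle of its change? N4-N9 reaches half of its change at 16% of the stretch of the path in which the bonds change; C7-N4 reaches half of its change at 44% of that stretch; C7-C1 reaches half of its change at 44% of that stretch.

To finish, I look again at C7-N4, C7-C1 and N4-N9. The calculation finds that at 100% of the stretch of the path in which the bonds change the electronic energy at B3LYP-D3(BJ)/def2-SVP in the gas phase is 29.5 kcal/mol below the minimum at the reactant end of the path, with C7-N4 at 1.43 Å (bond order 0.96), C7-C1 at 2.14 Å (0.05), N4-N9 at 2.71 Å (0.01). The point at 100% of that stretch is not the path's end: its energy stands 16.8 kcal/mol above the minimum at the product end of the path. For the whole step the calculation gives a -46.3 kcal/mol reaction energy in electronic energy between the minima at the two ends of the path at B3LYP-D3(BJ)/def2-SVP in the gas phase. B3LYP-D3(BJ)/def2-SVP puts this step's reaction energy too high: on the same geometries ωB97M-V/def2-TZVP gives -54.6 kcal/mol.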